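Take the bonds that have to be made and broken, by the atom labels of this reaction: `C/[CH:4]=[CH:2]/[CH:8]=[CH2:7].C=CC(=O)[CH:6]=[CH2:3]>>C=CC(=O)[C@@H:6]1[CH2:7][CH:8]=[CH:2][C@@H:4](C)[CH2:3]1`. As drawn, from left to right, this step is a Diels-Alder reaction.

What do you have on the left? `[CH2:7]=[CH:8]/[CH:2]=[CH:4]/C` is an open chain of five carbons: C7-C8 is a double bond, C8-C2 a single bond and C2-C4 a second double bond. C7 is the methylene end of that diene unit, and C4, at its other end, carries a methyl group. And the partner? `C=CC(=O)[CH:6]=[CH2:3]` is a ketone with a vinyl group on each side of its carbonyl carbon. The vinyl group that reacts is made of C6, which is bonded to the carbonyl carbon, and C3, its methylene end.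

Which bonds are new on the right? C7-C6 forms and C4-C3 forms. Which double bonds are gone? C7-C8, C2-C4 and C6-C3 each drop to a single bond, and C8-C2 rises to a double bond.

What do you get? `C=CC(=O)[C@@H:6]1[CH2:7][CH:8]=[CH:2][C@@H:4](C)[CH2:3]1` is a six-membered ring, running C6, C7, C8, C2, C4, C3, with its one ring double bond at C8-C2. What sits on that ring? C6 carries the carbonyl group with the second vinyl group on it, and C4 carries the methyl group. Both C6 and C4 are stereocentres in the drawing.

All energies are electronic energies in the gas phase; by reaction energy is meant the difference between the separate, relaxed molecules of the two sides; one set of geometries, optimised at B3LYP-D3(BJ)/def2-SVP, serves both levels. For this step the calculation gives a reaction energy of -43.2 kcal/mol at M06-2X/def2-TZVP and of -45.0 kcal/mol at ωB97M-V/def2-TZVP, a shift of -1.8 kcal/mol. Within the class, over 4,069 counted steps, the same change of level shifts the reaction energy by -2.7 kcal/mol in the median, by -4.1 kcal/mol to -1.8 kcal/mol in eight of ten; among those counted, this step lies at the upper end of that span. For a further step of this class, the reaction energy at ωB97M-V/def2-TZVP is estimated as the one at M06-2X/def2-TZVP less 2.7 kcal/mol, usually to within 1.4 kcal/mol, as far as that span reaches from the median; what the margin covers is the shift's spread among the counted steps, not the error of either level. Worked on this step, -43.2 kcal/mol less 2.7 kcal/mol makes -45.9 kcal/mol, against -45.0 kcal/mol at ωB97M-V/def2-TZVP; 0.9 kcal/mol apart, inside the margin.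

How often such an estimate holds was counted on some computed cases of the class; for further cases it may hold less often.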